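Start with what sits at the reacting atoms as drawn: `COC(=O)[C:8](C#N)=[N+:5]=[N-:6].CC[C:7]#[CH:1]>>CC[C:7]1=[CH:1][C@@:8](C#N)(C(=O)OC)[N:5]=[N:6]1`. The step drawn here, read from left to right, is a 1,3-dipolar cycloaddition of a diazo compound to an alkyne. The diazo compound is `COC(=O)[C:8](C#N)=[N+:5]=[N-:6]`: its carbon C8 carries a methyl ester group and a cyano group and no hydrogen, and a double bond links it to N5, with N6 at the end of the nitrogen chain. N5 bears the positive formal charge and N6 the negative one. The alkyne is `CC[C:7]#[CH:1]`: C1 is its end carbon, with one hydrogen, and C7 is the other alkyne carbon, with an ethyl group on it. Two bonds form. C8-C1 joins the substituted carbon of the diazo compound to the end carbon of the alkyne, and N6-C7 joins the end nitrogen to the ethyl-bearing carbon. C8-N5 drops to a single bond, and C1-C7 drops to a double bond. The formal charges are gone in the product `CC[C:7]1=[CH:1][C@@:8](C#N)(C(=O)OC)[N:5]=[N:6]1`, a five-membered ring of C8, C1, C7, N6 and N5. C8 ends up with four different neighbours and is drawn with one definite configuration. Each barrier stands above the separated molecules; every barrier here is an electronic energy at B3LYP-D3(BJ)/def2-SVP; the geometries are those optimised in the gas phase, and a solvent model enters by single-point energies on them. In the gas phase this step's barrier is 16.4 kcal/mol; in a conductor-like polarizable continuum model of toluene it is 17.8 kcal/mol, a shift of +1.4 kcal/mol with the change of medium. In the class as counted, 739 steps, this change of medium moves the barrier by +1.0 kcal/mol in the median; +0.1 kcal/mol to +1.7 kcal/mol covers eight of ten steps; this step, itself counted, lies within that span. Turning to a further step of this class, add 1.0 kcal/mol to its barrier in the gas phase to estimate the one in the conductor-like model of toluene, plus or minus 0.9 kcal/mol, the farthest that the span runs from its median; such a margin leaves the continuum model's own error aside; more than half of the median shift is margin here (0.9 kcal/mol of 1.0 kcal/mol): the direction carries to a further step, the size much less so. On the present step 16.4 kcal/mol plus 1.0 kcal/mol comes out at 17.4 kcal/mol; computed in the conductor-like model of toluene, the barrier is 17.8 kcal/mol; the two lie 0.4 kcal/mol apart, inside the margin; the barrier in the gas phase, left as it is, lies 1.4 kcal/mol from the value computed in the conductor-like model of toluene.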